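How far along its path does the saddle point of this step lie, and does the step go with the other steps of its class?

The answer begins at the reactant end of the path, before any bond has started to change. The step as drawn is `C[C:6]1=[C:9](Oc2ccccc2)[CH2:7]O[CH2:1]1>>C[c:6]1[c:9](Oc2ccccc2)[cH:7]o[cH:1]1.[H][H]`. The step drawn here, read from left to right, is a loss of dihydrogen from a five-membered ring (a 1,4-elimination across the ring).

The reactant, `C[C:6]1=[C:9](Oc2ccccc2)[CH2:7]O[CH2:1]1`, is a dihydrofuran. Going round its ring from C6, the atoms are C9, C7, the ring oxygen and C1, and C1 is bonded back to C6. The one carbon-carbon double bond of the ring is C9-C6. C6 bears a methyl group. C9 bears a phenoxy group, whose oxygen links C9 to an unsubstituted phenyl ring. C7 and C1 are the two saturated ring carbons, and each is a methylene carbon bonded to the ring oxygen, which carries no group of its own. C7 holds H7 and one further hydrogen, and it stands next to C9, the carbon with the phenoxy group. C1 holds H1 and one further hydrogen, and it stands next to C6, the carbon with the methyl group.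

The products are `C[c:6]1[cH:1]o[cH:7][c:9]1Oc1ccccc1`, a furan, and `[H][H]`, dihydrogen. One bond forms, H7-H1, between two hydrogens that start on the two carbons flanking the ring oxygen. Two bonds break, H7-C7 and C1-H1, and each of C7 and C1 keeps its one further hydrogen in the furan. Inside the ring, C7-C9 rises to a double bond and C6-C1 rises to a double bond, while C9-C6 drops to a single bond. The furan has the same ring atoms in the same sequence as the reactant, with the ring oxygen still bonded to C7 and C1. The methyl group stays on C6 and the phenoxy group stays on C9, now each on a carbon of the furan ring.

At B3LYP-D3(BJ)/def2-SVP in the gas phase: electronic energies, counted from the minimum at the reactant end of the path; a bond's progress is the share made of its change in Wiberg bond order between the path's two ends. This step's barrier is 51.6 kcal/mol and its reaction energy +14.1 kcal/mol. The saddle point in numbers: H7-H1 1.06 Å (bond order 0.42), H7-C7 1.52 Å (bond order 0.46) and C1-H1 1.51 Å (bond order 0.46). The 189 steps of its class, computed alike, have a median of 47% for how far the three forming and breaking bonds have come at the saddle point, and eight of ten lie between 45% and 55%; here it is 48% on the mean: this step lies inside that span. These steps split at their median reaction energy, +10.5 kcal/mol: the less uphill half has its saddle points at a median of 45%, the other half at 48%: in this class the bonds have come less far at the saddle points of the less uphill steps; this step is of the more uphill half. Its class beside two others computed alike, in the order of their median reaction energies; each gives that median and the median of how far the bonds have come at the saddle points: 69 steps of the kind a 1,3-dipolar cycloaddition of a nitrile oxide to a nitrile: -52.6 kcal/mol, 21%; 170 steps of the kind a loss of carbon dioxide from a beta-lactone ([2+2] cycloreversion to an alkene): -14.9 kcal/mol, 59%; this step's own class, 189 steps: +10.5 kcal/mol, 47%. Eight of ten or more of the steps of this step's class keep within 8 points of its median; allow for as much on a next step of the class; less far the less uphill that next step is.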